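Which bonds have to be made and broken in `O=[N+]([O-])[C:3]1=[CH:5][C:7](=O)[CH2:9]1>>O=[N+]([O-])[C:3]([CH:5]=[C:7]=O)=[CH2:9]`?

As drawn, from left to right, this step is an electrocyclic ring opening of a cyclobutenone to a vinylketene.

C7-C9 is the one bond to break, and no new bond forms between separate atoms. The reactant is a four-membered ring of C3, C5, C7 and C9. In that ring, C3 and C5 share a double bond, C7 carries the carbonyl oxygen, and C9 is a methylene carbon joined to C7 and C3. C3 bears the nitro group, and C5 bears one hydrogen. In the product, the ring is open. C7-C5 rises to a double bond, giving the ketene end of the chain, where C7 is double-bonded to C5 and to its oxygen. C3-C9 rises to a double bond, making C9 a terminal methylene end. C5-C3 drops to a single bond.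

A barrier is counted from the reactant at its lowest located minimum; nothing was optimised in a solvent model: the gas-phase geometries are kept, and the energy in such a model is computed on them as they are; the barriers told here are electronic energies, all at B3LYP-D3(BJ)/def2-SVP. This step's barrier is 22.7 kcal/mol in the gas phase and 23.7 kcal/mol in a conductor-like polarizable continuum model of toluene, and the shift is +1.0 kcal/mol. Taking the 919 counted steps of the class together, eight of ten shifts lie from +0.3 kcal/mol to +1.1 kcal/mol, around a median of +0.8 kcal/mol; this step is one of the counted; it lies within that span. If a further step of this class is in question, its barrier in the gas phase plus 0.8 kcal/mol stands for the one in the conductor-like model of toluene; the margin on that is 0.5 kcal/mol, the span's greatest distance from the median; such a margin leaves the continuum model's own error aside; more than half of the median shift is margin here (0.5 kcal/mol of 0.8 kcal/mol): the direction carries to a further step, the size much less so. Carried out on this step, the rule gives 22.7 kcal/mol plus 0.8 kcal/mol, that is 23.5 kcal/mol; computed in the conductor-like model of toluene, the barrier is 23.7 kcal/mol, so that 0.2 kcal/mol lies between the two, inside the margin; the barrier in the gas phase, left as it is, lies 1.0 kcal/mol from the value computed in the conductor-like model of toluene.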